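Both paths start from the same two molecules, the nitrone `CC[N+:9](=[CH2:6])[O-:1]` and the alkyne `COC(=O)OC[C:3]#[CH:4]`. In the nitrone, C6 is double-bonded to N9, and N9 carries the ethyl group and O1, with a formal positive charge on N9 and a formal negative charge on O1. In the alkyne, C3 and C4 share a triple bond; C4 bears a hydrogen, and C3 bears the side chain that ends in the methyl carbonate. Each path joins C6 and O1 to the two alkyne carbons, and each drawn product holds a ring of five atoms, closed through N9. On both paths C6-N9 drops to a single bond, C3-C4 becomes a double bond, and the formal charges disappear.

The fork lies in which alkyne carbon meets which end of the nitrone. On the substituted carbon at carbon path, `CC[N+:9](=[CH2:6])[O-:1].COC(=O)OC[C:3]#[CH:4]>>CC[N:9]1[CH2:6][C:3](COC(=O)OC)=[CH:4][O:1]1`, C6-C3 forms and O1-C4 forms. The product `CC[N:9]1[CH2:6][C:3](COC(=O)OC)=[CH:4][O:1]1` has its ring in the sequence C6, C3, C4, O1, N9, with the side chain on C3, the ring carbon bonded to C6. On the substituted carbon at oxygen path, `CC[N+:9](=[CH2:6])[O-:1].COC(=O)OC[C:3]#[CH:4]>>CC[N:9]1[CH2:6][CH:4]=[C:3](COC(=O)OC)[O:1]1`, C6-C4 forms and O1-C3 forms. The product `CC[N:9]1[CH2:6][CH:4]=[C:3](COC(=O)OC)[O:1]1` has its ring in the sequence C6, C4, C3, O1, N9, with the side chain on C3, now the ring carbon bonded to O1.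

Three questions stand open. How far have the new bonds come at each transition state? How high is each barrier? Which pairing has the lower one?

The reacting atoms form a ring of five atoms at each transition state. For the progress of the bonds, the bond orders are of Wiberg's kind, in the IAO basis, at B3LYP-D3(BJ)/def2-SVP. The calculation locates a saddle point on the substituted carbon at carbon path with 2.21 Å for C6-C3 and 2.07 Å for O1-C4 at the transition state of the substituted carbon at carbon path. There, the two forming bonds have made 31% of their change in bond order on average. The saddle point on the substituted carbon at oxygen path has 2.15 Å for C6-C4 and 2.15 Å for O1-C3 at the transition state of the substituted carbon at oxygen path. At this structure, the two forming bonds have made 31% of their change in bond order on average.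

The energies come next. The setting, unless another is named: electronic energy, ωB97M-V/def2-TZVP//B3LYP-D3(BJ)/def2-SVP, the gas phase, with a barrier measured from the separated molecules. From the substituted carbon at carbon path to the substituted carbon at oxygen path the barrier in electronic energy above the separated molecules at ωB97M-V/def2-TZVP//B3LYP-D3(BJ)/def2-SVP in the gas phase goes down by 1.7 kcal/mol, from 11.3 kcal/mol to 9.6 kcal/mol. As the verdict of these barriers, the substituted carbon at oxygen path is favoured over the substituted carbon at carbon path, of the paths computed.

In what do the two transition states differ? A first question is how evenly each pair of new bonds grows. Here, the synchronicity at the transition state of the substituted carbon at carbon path, 0.95, is larger than that at the transition state of the substituted carbon at oxygen path, 0.85. Within the substituted carbon at carbon path, at the transition state of the substituted carbon at carbon path, C6-C3 and O1-C4 are about equally far along. Where do the saddle points stand along their paths? In the computed structures, the transition state is early in both paths. The two ring products can be set side by side as well: the reaction energy in electronic energy between the separate, relaxed molecules of the two sides at ωB97M-V/def2-TZVP//B3LYP-D3(BJ)/def2-SVP in the gas phase on the substituted carbon at carbon path, -52.2 kcal/mol, and that on the substituted carbon at oxygen path, -52.7 kcal/mol, are about the same. The barriers from the geometry optimisations close the comparison: the barrier in electronic energy above the separated molecules at B3LYP-D3(BJ)/def2-SVP in the gas phase on the substituted carbon at oxygen path, 4.0 kcal/mol, is lower than that on the substituted carbon at carbon path, 5.7 kcal/mol.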